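`CC(=O)OC[C:6](COC(C)=O)=[C:3]=O.C[C:1]#[CH:5]>>CC(=O)OC[C:6]1(COC(C)=O)[C:3](=O)[C:1](C)=[CH:5]1`

`O=[C:3]=[C:6](Br)Br.C[C:1]#[CH:5]>>C[C:1]1=[CH:5][C:6](Br)(Br)[C:3]1=O`

Each of the two reactions drawn here, read from left to right, is a [2+2] cycloaddition of a ketene with an alkyne to a cyclobutenone.

The single change between the two structures sits on C6: the acetoxymethyl member carries two acetoxymethyl groups there, the bromo member two bromine atoms. Everything else in the two drawings is identical. C6 is the end carbon of the ketene, joined by a double bond to C3, and C3 also holds the ketene oxygen by a double bond. The partner in each reaction is propyne: C1 carries the methyl group, C5 carries the terminal hydrogen, and a triple bond joins the two.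

Two bonds form in each reaction, C6-C5 and C3-C1. C6-C3 drops to a single bond, and C1-C5, triple in propyne, stands as a double bond in the product. Neither reaction breaks a bond outright.

The changed groups sit on a reacting atom, C6, one end of the new bond C6-C5. In the bromo member each bromine is bonded straight to C6. In the acetoxymethyl member a methylene carbon is bonded to C6, and the ester begins one atom out, at the oxygen on that methylene.

Each product is a cyclobutenone, a four-membered ring carrying a ketone and a carbon-carbon double bond. The ring runs C6, C3, C1, C5. C3 keeps the ketone oxygen, C1 the methyl group and C5 its hydrogen, while C6 ends with four single bonds, two of them to the groups that differ.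

The barriers are given in electronic energy, in the gas phase; which barrier is the lower is said only for gaps over 1.0 kcal/mol; a barrier means, for both members, the height above the separated molecules; the geometries come from B3LYP-D3(BJ)/def2-SVP for both levels.

The acetoxymethyl member's barrier stands at 21.1 kcal/mol and the bromo member's at 16.8 kcal/mol at B3LYP-D3(BJ)/def2-SVP, a gap of 4.3 kcal/mol with the bromo member as the lower.

At ωB97M-V/def2-TZVP, the acetoxymethyl member has a barrier of 27.7 kcal/mol and the bromo member one of 23.1 kcal/mol; between the two lies a gap of 4.6 kcal/mol, the bromo member being the lower.

Going from B3LYP-D3(BJ)/def2-SVP to ωB97M-V/def2-TZVP, the barrier of the acetoxymethyl member moves by +6.6 kcal/mol, that of the bromo member by +6.3 kcal/mol; taken as the bromo member's barrier less the acetoxymethyl member's, the gap is -4.3 kcal/mol at B3LYP-D3(BJ)/def2-SVP and -4.6 kcal/mol at ωB97M-V/def2-TZVP, a move of 0.3 kcal/mol.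

For the 60 pairs counted in this class, which 53 reactions make up, the sizes of the moves have these medians: 6.4 kcal/mol for a barrier, 0.9 kcal/mol for a gap; for eight of ten gaps the move is 1.8 kcal/mol or less; 50 of the pairs have a gap that is called at B3LYP-D3(BJ)/def2-SVP: at ωB97M-V/def2-TZVP the order is kept in 47 of these, turned round in none and too close to call in 3; this pair is one of those counted.

Turning to a further pair of the class, what the gap is at B3LYP-D3(BJ)/def2-SVP serves as the estimate at ωB97M-V/def2-TZVP, and eight of ten stay within 1.8 kcal/mol of that; a single barrier is another matter: its median move, 6.4 kcal/mol, is at least twice the gap's, 0.9 kcal/mol; how true either level is lies outside these numbers.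

This pair's own move of the gap, 0.3 kcal/mol, lies within the 1.8 kcal/mol that covers eight cases of ten; the order of the two holds, with the bromo member the lower at B3LYP-D3(BJ)/def2-SVP as at ωB97M-V/def2-TZVP.

How often such an estimate holds was counted on some computed cases of the class; for further cases it may hold less often.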